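Let us put `C[C@H]1C[N:7]([CH3:5])[C:8]1=[O:2]` on the board and read it as drawn. It is a ring of four atoms: a carbonyl carbon, C8, a nitrogen, N7, a methylene group, and a stereocentre that bears a methyl group. C8 carries the exocyclic oxygen O2 as a double bond. N7 is bonded to C8 and carries a methyl group of its own, whose carbon is C5. So N7 and O2 both sit on C8, and C5 hangs on N7.

Now the product, `[CH3:5][O:2][C:8]1=[N:7]C[C@@H]1C`. The ring is still there, the stereocentre and its methyl group are untouched, but the methyl carbon C5 now sits on O2. With labels the whole change is `C[C@H]1C[N:7]([CH3:5])[C:8]1=[O:2]>>C[C@H]1C[N:7]=[C:8]1[O:2][CH3:5]`. We read off the bookkeeping. N7-C5 breaks. C5-O2 forms. In the drawing N7-C8 rises to a double bond, and C8-O2 drops to a single bond. The reacting atoms C5, O2, C8 and N7 form a ring of four atoms at the transition state.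

What do we want to know? How high is the climb for a methyl carbon that changes its partner this way? Where on the path does the transition state lie? And how do the two bonds to C5 stand relative to each other when we get there? We write these down and leave them open.

Two conventions before we walk along the path. For everything that follows, bond orders are Wiberg bond orders in the IAO basis. And energies are given in electronic energy at B3LYP-D3(BJ)/def2-SVP in the gas phase, unless something else is named, and a barrier is counted from the minimum at the reactant end of the path.

We go into the middle of the stretch and look at C5 between its two neighbours, N7 on one side and O2 on the other. There, at 49% of the stretch of the path in which the bonds change the electronic energy at B3LYP-D3(BJ)/def2-SVP in the gas phase is 84.4 kcal/mol above the minimum at the reactant end of the path, with C5-O2 at 2.24 Å (bond order 0.30), N7-C5 at 2.24 Å (0.50). On the bond to nitrogen we can add that N7-C5 is half changed at 49% of the stretch of the path in which the bonds change.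

Where is the top from here? In the calculation the transition state lies at 55% of that stretch, and judged by how far the bond changes have come, the transition state is central. For the two bonds to C5 at that place, N7-C5 is further along than C5-O2 at the transition state. Is there any resting place on the way, an intermediate with a free methyl fragment? The computed profile has its reply: the path runs in one stage.

The height of that top is the next thing to write on the board. The path itself has a barrier of 85.3 kcal/mol in electronic energy above the minimum at the reactant end of the path at B3LYP-D3(BJ)/def2-SVP in the gas phase. On the same geometries, the second method yields a barrier of 85.8 kcal/mol in electronic energy above the minimum at the reactant end of the path at ωB97M-V/def2-TZVP//B3LYP-D3(BJ)/def2-SVP in the gas phase.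

Now we step over to the product side and keep our eyes on the same two distances around C5. For the new bond to oxygen, C5-O2 is half changed at 60% of the stretch of the path in which the bonds change. Further on, at 75% of the stretch of the path in which the bonds change the electronic energy at B3LYP-D3(BJ)/def2-SVP in the gas phase is 74.1 kcal/mol above the minimum at the reactant end of the path, with C5-O2 at 1.96 Å (bond order 0.68), N7-C5 at 2.41 Å (0.14).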